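In the alkyne `Fc1ccc([C:1]#[CH:7])cc1`, C1 carries a fluorophenyl group with its fluorine para to C1, and it is joined by a triple bond to the terminal carbon C7, which bears one hydrogen. In `[CH2:2]=[N+:3]=[N-:5]`, the methylene carbon C2 is bonded to the central nitrogen N3, and N3 is bonded to the terminal nitrogen N5. The reaction as drawn is `[CH2:2]=[N+:3]=[N-:5].Fc1ccc([C:1]#[CH:7])cc1>>Fc1ccc([C:1]2=[CH:7][CH2:2][N:3]=[N:5]2)cc1`.

The step drawn here, read from left to right, is a 1,3-dipolar cycloaddition of a diazo compound to an alkyne.

Two bonds form: C2-C7 joins the methylene carbon to the hydrogen-bearing alkyne carbon, and N5-C1 joins the terminal nitrogen to the carbon that bears the fluorophenyl group. C2-N3 drops to a single bond, and C7-C1, drawn triple in the alkyne, is drawn double in the product. The product is a ring of five atoms in which C2 stands between C7 and N3 and keeps its two hydrogens. At the saddle point, the reacting atoms form a ring of five atoms.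

The saddle point and the minima on both sides were optimised at B3LYP-D3(BJ)/def2-SVP, and each other level is a single point on those geometries. How high is the barrier of this step, and what does passing to another level do to that number? For the energies that answer these questions, the level is B3LYP-D3(BJ)/def2-SVP in the gas phase and the energies are given in electronic energy, unless something else is named; a barrier is counted from the separated molecules.

Taking the other levels in turn, set against B3LYP-D3(BJ)/def2-SVP, B3LYP/6-31G(d)//B3LYP-D3(BJ)/def2-SVP raises the barrier, counted from the separated molecules, by 3.1 kcal/mol, both in electronic energy in the gas phase. For the remaining level, set against B3LYP-D3(BJ)/def2-SVP, M06-2X/6-311+G(d,p)//B3LYP-D3(BJ)/def2-SVP raises the barrier, counted from the separated molecules, by 3.3 kcal/mol, both in electronic energy in the gas phase.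

With the shifts in hand, the barriers themselves come next: level after level on the same structures (the saddle point and the minima on both sides, from B3LYP-D3(BJ)/def2-SVP), the barrier in electronic energy above the separated molecules in the gas phase reads 13.1 kcal/mol at B3LYP-D3(BJ)/def2-SVP, 16.2 kcal/mol at B3LYP/6-31G(d) and 16.4 kcal/mol at M06-2X/6-311+G(d,p).

What energy separates the two sides of the step? The calculation assigns the step a -56.2 kcal/mol reaction energy between the separate, relaxed molecules of the two sides, in electronic energy at B3LYP-D3(BJ)/def2-SVP in the gas phase. Beside it stands a -55.2 kcal/mol reaction energy between the separate, relaxed molecules of the two sides, in electronic energy at B3LYP/6-31G(d)//B3LYP-D3(BJ)/def2-SVP in the gas phase. The remaining single point brings a -55.6 kcal/mol reaction energy between the separate, relaxed molecules of the two sides, in electronic energy at M06-2X/6-311+G(d,p)//B3LYP-D3(BJ)/def2-SVP in the gas phase.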